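The question: for the step `CC/[CH:4]=[CH:9]/[C:6](C)=[CH2:7].NC(=O)[CH:5]=[CH2:1]>>CC[C@@H:4]1[CH:9]=[C:6](C)[CH2:7][C@H:5](C(N)=O)[CH2:1]1`, how far does the barrier differ from one level of theory to the next at its saddle point?

Two bonds have to be made, C7-C5 and C4-C1. As drawn, no bond has to be broken outright; the other changes are changes of bond order. C9-C4 drops to a single bond, C7-C6 drops to a single bond and C5-C1 drops to a single bond, while C6-C9 rises to a double bond. Reading the structures, C7 is the methylene end of the diene and is joined to C6, which bears a methyl group. C4, at the other end of the diene, bears an ethyl group. C5 carries the carbamoyl group and C1 is a methylene end. C7 is joined to C5 and C4 to C1, so a six-membered ring closes, and its one double bond is C6-C9.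

The step drawn here, read from left to right, is a Diels-Alder reaction.

The saddle point and the minima on both sides were optimised at B3LYP-D3(BJ)/def2-SVP, the geometry's own level; every other level here is a single point on those structures. At the saddle point the reacting atoms form a ring of six atoms, and the transition state is endo, with the amide carbonyl group s-cis to the reacting C5-C1 double bond.

What does the dispersion term do to the barrier? What does going to PBE0-D3(BJ)/def2-SVP do, and what does going to ωB97X-D/def2-TZVP do? How high is the barrier at each level, and what reaction energy stands beside it?

Unless something else is named, barriers are counted from the separated molecules and given in electronic energy, in the gas phase, at B3LYP-D3(BJ)/def2-SVP.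

Start with the dispersion term, which belongs to the geometry's own level: at B3LYP-D3(BJ)/def2-SVP, in electronic energy, the D3(BJ) dispersion term lowers the barrier, counted from the separated molecules, by 10.9 kcal/mol. A second functional on the same basis set comes next: from B3LYP-D3(BJ)/def2-SVP to PBE0-D3(BJ)/def2-SVP//B3LYP-D3(BJ)/def2-SVP the barrier, counted from the separated molecules, falls by 1.6 kcal/mol; both barriers are in electronic energy in the gas phase. The remaining level differs in functional and basis set alike: from B3LYP-D3(BJ)/def2-SVP to ωB97X-D/def2-TZVP//B3LYP-D3(BJ)/def2-SVP the barrier, counted from the separated molecules, rises by 8.3 kcal/mol; both barriers are in electronic energy in the gas phase.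

With the shifts told, the barriers themselves come in the same order of levels. The geometry's own level carries a barrier that comes to 10.6 kcal/mol above the separated molecules, in electronic energy at B3LYP-D3(BJ)/def2-SVP in the gas phase. The second level has a barrier that comes to 21.5 kcal/mol above the separated molecules, in electronic energy at B3LYP/def2-SVP//B3LYP-D3(BJ)/def2-SVP in the gas phase. The third level has a barrier that comes to 9.0 kcal/mol above the separated molecules, in electronic energy at PBE0-D3(BJ)/def2-SVP//B3LYP-D3(BJ)/def2-SVP in the gas phase. The fourth level has a barrier that comes to 18.9 kcal/mol above the separated molecules, in electronic energy at ωB97X-D/def2-TZVP//B3LYP-D3(BJ)/def2-SVP in the gas phase.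

Now the reaction energies, taken between the two sides of the drawn step. The geometry's own level carries a -44.8 kcal/mol reaction energy between the separate, relaxed molecules of the two sides, in electronic energy at B3LYP-D3(BJ)/def2-SVP in the gas phase. The second level has a -36.8 kcal/mol reaction energy between the separate, relaxed molecules of the two sides, in electronic energy at B3LYP/def2-SVP//B3LYP-D3(BJ)/def2-SVP in the gas phase. The third level has a -55.0 kcal/mol reaction energy between the separate, relaxed molecules of the two sides, in electronic energy at PBE0-D3(BJ)/def2-SVP//B3LYP-D3(BJ)/def2-SVP in the gas phase. The fourth level has a -45.9 kcal/mol reaction energy between the separate, relaxed molecules of the two sides, in electronic energy at ωB97X-D/def2-TZVP//B3LYP-D3(BJ)/def2-SVP in the gas phase.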